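Exam question: along which path, and over what barrier, does the step `C=[C:6]([CH:7]=O)[C:1](C)(C)[OH:2]>>C=[C:6]=[C:1](C)C.O=[CH:7][OH:2]` run?

Answer. In the drawn reactant, C1 is a carbon that carries two methyl groups and the hydroxyl group with O2. Its neighbour C6 is an alkene carbon. C6 bears a terminal methylene group through a double bond, and it also bears the formyl carbon C7, which holds one hydrogen and a doubly bonded oxygen. The chain O2, C1, C6, C7 thus links the hydroxyl oxygen to the formyl carbon through two carbons. Comparing the two sides of the arrow gives the changes: one bond forms and two break. C7-O2 forms, C6-C7 breaks and C1-O2 breaks, while C1-C6 rises to a double bond. The hydrogen on O2 stays on O2, and the hydrogen on C7 stays on C7. C7 ends in formic acid with O2 attached, and C6 ends as the central carbon of the allene, double bonded to both C1 and the methylene carbon. At the transition state the reacting atoms C1, O2, C7 and C6 form a ring of four atoms.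

The forecaster reasoned that a four-centred array would be an uncomfortable arrangement and that the barrier should be high. The forecaster expected the tertiary centre at C1 to offset part of that cost, and it expected the forming allene to help as well. The forecaster judged the aldehyde carbonyl a good electrophile, so O2 should reach C7 with ease. From this one would expect C7-O2 to run ahead of C6-C7. The forecaster pictured a path on which O2 would add to C7 first and the two cleavages would come only in the descent. It concluded that the path would run in two stages, with a flat region behind the single transition state. It judged that this transition state would be central.

Now the path, from the reactant end onward. Unless something else is named, an energy here is an electronic energy at B3LYP-D3(BJ)/def2-SVP in the gas phase, and a barrier is counted from the minimum at the reactant end of the path. By bond order is meant the Wiberg bond order in the IAO basis, by charge the IAO charge. Three contacts carry the account: O2 to C7, C6 to C7 and C1 to O2, each given with its bond order. What stands near the reactant end of the stretch? At 1% of the stretch of the path in which the bonds change the electronic energy at B3LYP-D3(BJ)/def2-SVP in the gas phase is 12.7 kcal/mol above the minimum at the reactant end of the path, with C7-O2 at 2.20 Å (bond order 0.08), C6-C7 at 1.51 Å (0.96), C1-O2 at 1.46 Å (0.91).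

The next place to look is the ring at the top of the profile. Where on the path does it lie? The transition state comes at 50% of the stretch of the path in which the bonds change. The same three contacts deserve a second look at that place. At 50% of the stretch of the path in which the bonds change the electronic energy at B3LYP-D3(BJ)/def2-SVP in the gas phase is 61.4 kcal/mol above the minimum at the reactant end of the path, with C7-O2 at 1.59 Å (bond order 0.66), C6-C7 at 1.62 Å (0.74), C1-O2 at 2.11 Å (0.26). The point at 50% of that stretch is not the path's end: its energy stands 52.1 kcal/mol above the minimum at the product end of the path. The calculation gives a reaction energy of 9.3 kcal/mol in electronic energy between the minima at the two ends of the path at B3LYP-D3(BJ)/def2-SVP in the gas phase.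

How high is the barrier that the reaction has to cross? The climb comes out as a barrier of 61.4 kcal/mol in electronic energy above the minimum at the reactant end of the path at B3LYP-D3(BJ)/def2-SVP in the gas phase, and beside it stands a barrier of 65.4 kcal/mol in electronic energy above the minimum at the reactant end of the path at ωB97M-V/def2-TZVP//B3LYP-D3(BJ)/def2-SVP in the gas phase. The blind forecast of 50.0 kcal/mol for the barrier in electronic energy above the minimum at the reactant end of the path at B3LYP-D3(BJ)/def2-SVP in the gas phase came out 11.4 kcal/mol too low.

Do the bonds change together or one after the other? The marks to compare are the places at which each bond reaches the midpoint of its change. C7-O2 is half changed at 44% of the stretch of the path in which the bonds change, and C1-O2 is half changed at 41% of that stretch. C6-C7 is half changed at 67% of that stretch. Along the path C1-O2 changes before C6-C7. The forecast that both cleavages would come only in the descent does not hold: C1-O2 is already half changed before the transition state. Turning to the two bonds at C7, the blind forecast that C7-O2 would change before C6-C7 along the path holds: along the path C6-C7 lags behind C7-O2.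

How do the bonds compare at the saddle point itself? C7-O2 is further along than C6-C7 at the transition state, and at the transition state, C1-O2 is further along than C6-C7. Its position on the path comes next. The blind forecast that the transition state would be central holds: judged by how far the bond changes have come, the transition state is central. Finally, the shape of the whole path: the forecast that the path would run in two stages does not hold: the path runs in one stage.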